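The azide `COC(=O)[N:1]=[N+:4]=[N-:9]` carries a methoxycarbonyl group on N1, at one end of its three-nitrogen chain, and N9 at the other end bears no substituent. The alkyne `CCOC(=O)C[C:5]#[CH:6]` has a hydrogen on its terminal carbon C6, and its internal carbon C5 carries a methylene group that leads on to an ethyl ester. Both molecules present two distinct ends, so two pairings are open, and two bonds form on each.

The substituted carbon at terminal nitrogen path is drawn as `COC(=O)[N:1]=[N+:4]=[N-:9].CCOC(=O)C[C:5]#[CH:6]>>CCOC(=O)C[c:5]1[n:9][n:4][n:1](C(=O)OC)[cH:6]1`. Here N1-C6 and N9-C5 form, and the product is `CCOC(=O)C[c:5]1[cH:6][n:1](C(=O)OC)[n:4][n:9]1`. In that ring the nitrogen bearing the methoxycarbonyl group is bonded to the carbon bearing hydrogen. The substituted carbon at substituted nitrogen path joins the same molecules through N1-C5 and N9-C6, and it gives `CCOC(=O)Cc1cnnn1C(=O)OC`. In that ring the methoxycarbonyl group and the methylene arm stand on adjacent atoms. Each product holds a five-membered ring.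

From these structures the forecaster reasoned that the group on N1 would make the azide the electron-poor partner. The forecaster reasoned that the saturated methylene carbon would insulate the alkyne from its ester. The forecaster mistakenly judged that the accepting orbital of the azide would be concentrated on N1, though in an azide that orbital is larger on the unsubstituted end, here N9. It thought that the donating orbital of the alkyne would sit mostly on C6. Matching the large lobes as the forecaster had placed them would bond N1 to C6 and N9 to C5. The forecaster argued that the rival path would bring the two substituents onto adjacent ring atoms, and that this would count against it. The forecaster expected that the substituted carbon at terminal nitrogen path would have the lower barrier, and it guessed a definite figure for the gap.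

Energies are given in electronic energy at ωB97M-V/def2-TZVP//B3LYP-D3(BJ)/def2-SVP in the gas phase and a barrier is counted from the separated molecules, unless something else is named. The blind forecast that the substituted carbon at terminal nitrogen path would have the lower barrier does not hold: the barrier in electronic energy above the separated molecules at ωB97M-V/def2-TZVP//B3LYP-D3(BJ)/def2-SVP in the gas phase on the substituted carbon at substituted nitrogen path, 17.4 kcal/mol, is lower than that on the substituted carbon at terminal nitrogen path, 20.2 kcal/mol. On the size of the separation, the blind forecast of 2.0 kcal/mol for the gap by which the substituted carbon at terminal nitrogen path would lie below the other, both barriers taken in electronic energy above the separated molecules at ωB97M-V/def2-TZVP//B3LYP-D3(BJ)/def2-SVP in the gas phase, came out 4.8 kcal/mol too large. In the calculation, the barrier in electronic energy above the separated molecules at ωB97M-V/def2-TZVP//B3LYP-D3(BJ)/def2-SVP in the gas phase of the substituted carbon at substituted nitrogen path lies 2.8 kcal/mol below that of the substituted carbon at terminal nitrogen path. The substituted carbon at substituted nitrogen path is favoured over the substituted carbon at terminal nitrogen path, of the paths computed.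

The saddle points themselves come next. Bond orders are Wiberg bond orders in the IAO basis, at B3LYP-D3(BJ)/def2-SVP. How far have the two new bonds come at each? N1-C6 stands at 22% of its change in bond order at the transition state of the substituted carbon at terminal nitrogen path, and N9-C5 stands at 23% of its change in bond order. At the transition state of the substituted carbon at terminal nitrogen path, N9-C5 and N1-C6 are about equally far along. The other pairing can be read the same way. N1-C5 stands at 20% of its change in bond order at the transition state of the substituted carbon at substituted nitrogen path, and N9-C6 stands at 26% of its change in bond order.

Averaging over both bonds gives a second view of the two saddle points. The mean share of their change in bond order that the two forming bonds have made at the transition state of the substituted carbon at terminal nitrogen path, 23%, and that at the transition state of the substituted carbon at substituted nitrogen path, 23%, are about the same. The synchronicity offers a further measure of how evenly the two bonds form. The synchronicity at the transition state of the substituted carbon at substituted nitrogen path, 0.88, is smaller than that at the transition state of the substituted carbon at terminal nitrogen path, 0.97. As to the position of the saddle points along their paths, the transition state is early in both paths.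

The two products remain to be compared. The reaction energy in electronic energy between the separate, relaxed molecules of the two sides at ωB97M-V/def2-TZVP//B3LYP-D3(BJ)/def2-SVP in the gas phase on the substituted carbon at terminal nitrogen path, -69.8 kcal/mol, and that on the substituted carbon at substituted nitrogen path, -69.9 kcal/mol, are about the same. The method used for the geometries supplies a second pair of barriers. The barrier in electronic energy above the separated molecules at B3LYP-D3(BJ)/def2-SVP in the gas phase on the substituted carbon at substituted nitrogen path, 9.4 kcal/mol, is lower than that on the substituted carbon at terminal nitrogen path, 13.1 kcal/mol.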